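`Br[c:4]1[cH:2][cH:8]o[cH:7]1.CO/[CH:6]=[CH:5]/C#N`

A bromine atom stands on C4 of the furan `Br[c:4]1[cH:2][cH:8]o[cH:7]1`. The ring oxygen joins C7 and C8, C4 is bonded to C7, and C2 links C4 to C8, so C7 is the ring carbon next to the bromine-bearing carbon and C8 is the one remote from it. The alkene `CO/[CH:6]=[CH:5]/C#N` carries a methoxy group on C6 and a cyano group on C5. The furan is the diene, with C7 and C8 as its ends, and the alkene is the dienophile, with C5 and C6 as its ends. Two carbon-carbon bonds must form between these ends, and the ends can be paired in two ways. The para pairing joins C8 to C5 and C7 to C6, as in `Br[c:4]1[cH:2][cH:8]o[cH:7]1.CO/[CH:6]=[CH:5]/C#N>>CO[C@@H:6]1[C@@H:7]2O[C@@H:8]([CH:2]=[C:4]2Br)[C@H:5]1C#N`; the meta pairing joins C8 to C6 and C7 to C5. Each pairing comes as an endo and an exo path, and on all four the reacting atoms form a ring of six atoms at the transition state. On every path C2-C4 rises to a double bond, while C8-C2, C4-C7 and C5-C6 drop to single bonds.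

The forecaster reasoned that the furan would use its highest occupied orbital and the alkene its lowest empty one. It expected the largest lobe of that empty orbital on C6, the carbon beta to the cyano group. The forecaster reasoned that the bromine on C4 would act as a weak donor and enlarge the occupied lobe on C7. The forecaster reasoned that C7 with C6 and C8 with C5 would be the best match, and that the meta paths would lie above the para paths. The forecaster thought that the cyano group could interact weakly with the developing pi system of the diene on the endo paths. The forecaster judged that the endo path would have the slightly lower barrier within each pairing, and that this difference would be smaller than the effect of the bromine.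

The level is ωB97M-V/def2-TZVP//B3LYP-D3(BJ)/def2-SVP in the gas phase and the energies are given in electronic energy, unless something else is named; a barrier is counted from the separated molecules. On the order of the four paths: the blind forecast that the barriers would rise in the order the endo para path, the exo para path, the endo meta path and the exo meta path does not hold: in rising order of the barrier in electronic energy above the separated molecules at ωB97M-V/def2-TZVP//B3LYP-D3(BJ)/def2-SVP in the gas phase: the exo para path, 24.6 kcal/mol; the exo meta path, 26.3 kcal/mol, and the endo para path, 26.4 kcal/mol, about the same; the endo meta path, 28.1 kcal/mol.

The bond orders are of Wiberg's kind, in the IAO basis, at B3LYP-D3(BJ)/def2-SVP. The transition state is central in all four paths. C8-C5 and C7-C6 are the new bonds of the para pairing. C8-C5 has made 39% of its change in bond order at the transition state of the endo para path, and C7-C6 has made 59% of its change in bond order. At the transition state of the endo para path, C7-C6 is further along than C8-C5. The same structure shows a synchronicity of 0.79 at the transition state of the endo para path. The exo para transition state has the same pair of new bonds: C8-C5 has made 44% of its change in bond order at the transition state of the exo para path, and C7-C6 has made 51% of its change in bond order. This structure shows a synchronicity of 0.92 at the transition state of the exo para path.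

C8-C6 and C7-C5 are the new bonds of the meta pairing. C8-C6 has made 55% of its change in bond order at the transition state of the exo meta path, and C7-C5 has made 43% of its change in bond order. That saddle point has a synchronicity of 0.88 at the transition state of the exo meta path. C8-C6 has made 55% of its change in bond order at the transition state of the endo meta path, and C7-C5 has made 41% of its change in bond order. Its saddle point has a synchronicity of 0.85 at the transition state of the endo meta path.

Now the two exo paths, which differ in their pairing. The exo para path is favoured over the exo meta path, of the paths computed, and the barrier in electronic energy above the separated molecules at ωB97M-V/def2-TZVP//B3LYP-D3(BJ)/def2-SVP in the gas phase of the exo meta path lies 1.7 kcal/mol above that of the exo para path. Within the para pairing, the barrier in electronic energy above the separated molecules at ωB97M-V/def2-TZVP//B3LYP-D3(BJ)/def2-SVP in the gas phase of the exo para path lies 1.8 kcal/mol below that of the endo para path. The four paths span a range of 3.5 kcal/mol between the lowest and the highest value of the barrier in electronic energy above the separated molecules at ωB97M-V/def2-TZVP//B3LYP-D3(BJ)/def2-SVP in the gas phase in the series.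

The products come next: in rising order of the reaction energy in electronic energy between the separate, relaxed molecules of the two sides at ωB97M-V/def2-TZVP//B3LYP-D3(BJ)/def2-SVP in the gas phase: the endo para path, -10.0 kcal/mol, and the exo meta path, -10.0 kcal/mol, and the exo para path, -9.5 kcal/mol, and the endo meta path, -9.4 kcal/mol, about the same. The functional of the geometry optimisations gives a 21.8 kcal/mol barrier in electronic energy above the separated molecules at B3LYP-D3(BJ)/def2-SVP in the gas phase on the exo para path. Beside this stands a 23.8 kcal/mol barrier in electronic energy above the separated molecules at B3LYP-D3(BJ)/def2-SVP in the gas phase on the exo meta path.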